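How high is the barrier to turning the two halves of this molecule about the bond that joins them? Let us look at the drawing before we come to any figure.

`COc1c[c:8]([Cl:4])[c:10](-[c:3]2[cH:5]ccc3nc(Cc4nc5nc(Cl)ccc5[nH]4)[cH:2][n:9]32)[cH:7]c1OC`

The neural network potential OrbMol v2 produced energies and structures.

Begin on the left of the axis. A benzene ring carries a chlorine on C8 and two methoxy groups on neighbouring carbons, on the far side of the ring from C10. C10-C3 links this ring to a six-membered ring fused to a five-membered ring, with N9 at the fusion. On that five-membered ring, H2 sits on the carbon bonded to N9. A methylene group on the same ring leads out to a second fused pair of rings with its own chlorine, and this tail lies well away from the moving bond.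

The step is the passage of two linked aromatic rings through a common plane.

Now look at the atoms that must get past each other. Of the four atoms beside the axis, C7 bears a hydrogen, C8 bears a chlorine, C5 bears a hydrogen and N9 belongs to a fused ring. The same drawing serves for the start and for the end, and the drawing alone leaves several matters open. Which atoms meet as the rings sweep by? How far does the turn go? How tight are the contacts on each edge? Does the linking bond give way? Do start and end differ in energy?

Take these in order. At the saddle point C8 faces C5 and C7 faces N9. At the transition state the twist about C10-C3 comes to 7°; it is about 65° at the start and about 65° at the end. The torsion C8-C10-C3-N9 is 170° in the transition structure.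

Look first at the edge with the chlorine. Where C8 passes C5, the nearest approach is Cl4···H5 at 2.22 Å. On the edge where C7 faces N9, the closest contact at the saddle point is H7···H2 at 1.60 Å.

Then turn to the link itself. C10-C3 is 1.48 Å at the start, 1.50 Å at the transition state and 1.48 Å at the end. The angle C10-C3-C5 reads 122° in the transition state, against 125° at the start and 124° at the end.

The potential was trained to match ωB97M-V with def2-TZVPD.

Now for the figure you asked about.

Energies are gas-phase electronic energy, measured from the starting minimum.

The rotation passes through a saddle point 18.8 kcal/mol above the start.

One initial conformer stands behind the barrier.

End minus start is 0.2 kcal/mol, too little to call one the lower.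

Only this passage was computed, not the one that brings C8 past N9.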